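`CCC(=O)[N-:5][N+:6](C)=[CH2:3].CC[C:4]#[CH:9]`

Two bonds have to be made, C3-C4 and N5-C9, and none has to be broken outright, in the step we put on the board: `CCC(=O)[N-:5][N+:6](C)=[CH2:3].CC[C:4]#[CH:9]>>CCC(=O)[N:5]1[N:6](C)[CH2:3][C:4](CC)=[CH:9]1`. The step drawn here, read from left to right, is a 1,3-dipolar cycloaddition of an azomethine imine to an alkyne.

Let us read the left side with care. In `CCC(=O)[N-:5][N+:6](C)=[CH2:3]` the formal negative charge stands on N5 and the formal positive charge on N6. N5 carries the propanoyl group, N6 carries a methyl group, and N6 is double-bonded to the methylene carbon C3. The other molecule, `CC[C:4]#[CH:9]`, has its triple bond between C4 and C9: C4 carries the ethyl group and C9 carries the terminal hydrogen.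

The right side is `CCC(=O)[N:5]1[N:6](C)[CH2:3][C:4](CC)=[CH:9]1`. It holds a five-membered ring and no formal charges. Going round that ring we meet N5, N6, C3, C4 and C9. So C3, the methylene carbon, ends up bonded to C4, the carbon with the ethyl group, and N5 ends up bonded to C9. C3-N6 drops to a single bond. C4-C9 goes from a triple bond to a double bond.

Now we can walk the path, and we fix our terms for the walk. Unless something else is named, an energy here is an electronic energy at B3LYP-D3(BJ)/def2-SVP in the gas phase and a barrier is counted from the complex of the two partners. By bond order is meant the Wiberg bond order in the IAO basis, by charge the IAO charge. The path has a single stage.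

Where along the path does the transition state lie? The transition state is reached at 34% of the stretch of the path in which the bonds change. We keep our eyes on four atoms, C3 and C4, N5 and C9. 34% of the way along the stretch of the path in which the bonds change, the electronic energy at B3LYP-D3(BJ)/def2-SVP in the gas phase lies 11.6 kcal/mol above the complex of the two partners; C3-C4 measures 2.26 Å (bond order 0.29), N5-C9 measures 2.29 Å (0.25).

How high is the barrier that we have to cross? The calculation gives a barrier of 11.6 kcal/mol at B3LYP-D3(BJ)/def2-SVP in the gas phase, in electronic energy, above the complex of the two partners. Beside it stands a barrier of 15.2 kcal/mol at ωB97M-V/def2-TZVP//B3LYP-D3(BJ)/def2-SVP in the gas phase, in electronic energy, above the complex of the two partners.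

How far have the two forming bonds come at the transition state, judged by their bond orders? Early or late is judged here by the bond orders: on average the two forming bonds have come 25% of their way at the transition state (early under 40%, late over 60%), which makes it early; the place on the way, in per cent of the stretch, is a second measure.

Now we move on along the path, towards the right side of the board. What lengths and bond orders do C3-C4 and N5-C9 reach further on? 98% of the way along the stretch of the path in which the bonds change, the electronic energy at B3LYP-D3(BJ)/def2-SVP in the gas phase lies 39.5 kcal/mol below the complex of the two partners; C3-C4 measures 1.54 Å (bond order 0.97), N5-C9 measures 1.53 Å (0.99). At 98% of that stretch the path is not yet at its end: the energy there lies 19.6 kcal/mol above the minimum at the product end of the path. In the calculation the step comes out with a reaction energy of -59.1 kcal/mol at B3LYP-D3(BJ)/def2-SVP in the gas phase, in electronic energy, between the minima at the two ends of the path.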